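`CC(C)(C)[S@@H+:4][Si-:9](C)C`

Let us start with what the drawing gives us. Sulfur S4 carries a tert-butyl group and the hydrogen H4, and it is bound to silicon Si9, which carries two methyl groups. S4 bears a formal plus charge and Si9 a formal minus charge. The tert-butyl group stays on S4 and the two methyl groups stay on Si9 from one side of the drawing to the other. Here is the step as we write it on the board: `CC(C)(C)[S@@H+:4][Si-:9](C)C>>CC(C)(C)[S:4][SiH:9](C)C`. The step drawn here, read from left to right, is a shift of a hydrogen from sulfur to silicon in the Lewis adduct of a silylene with a single thiol molecule, the second half of the insertion into the S-H bond, computed in the gas phase. On the right-hand side the former H4 sits on Si9, S4 and Si9 are still joined, and the formal charges are gone. So two bonds change as drawn: Si9-H4 forms and S4-H4 breaks.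

Two things remain open: how the energy runs along the path, and where the transition state lies. Our terms now: the level is B3LYP-D3(BJ)/def2-SVP in the gas phase, the energies are given in electronic energy and a barrier is counted from the minimum at the reactant end of the path, unless something else is named. The bond orders are of Wiberg's kind, in the IAO basis and the charges are IAO charges.

We put our eyes on H4 and its two neighbours, S4 and Si9. How far does H4 stand from each of them near the start of the stretch, and how high is the energy there? At 4% of the stretch of the path in which the bonds change, the electronic energy at B3LYP-D3(BJ)/def2-SVP in the gas phase is 7.8 kcal/mol above the minimum at the reactant end of the path, with Si9-H4 at 2.34 Å (bond order 0.06), S4-H4 at 1.37 Å (0.91).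

Now the saddle point itself. Where along the path does the transition state lie? 61% of the stretch of the path in which the bonds change lies before the transition state. How high does it stand? The climb to it comes out as a 12.6 kcal/mol barrier at B3LYP-D3(BJ)/def2-SVP in the gas phase, in electronic energy, above the minimum at the reactant end of the path. Beside it stands a 15.9 kcal/mol barrier at ωB97M-V/def2-TZVP//B3LYP-D3(BJ)/def2-SVP in the gas phase, in electronic energy, above the minimum at the reactant end of the path. Early, central or late: what do the bond orders make of this transition state? Early or late is judged here by the bond orders: on average the two forming and breaking bonds have come 56% of their way at the transition state (early under 40%, late over 60%), which makes it central; the place on the way, in per cent of the stretch, is a second measure. Along the path the bonds change in one stage.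

We go on over the saddle point and look at H4 once more. How far does H4 stand from S4 and from Si9 towards the close of the stretch, and how high is the energy at that place? At 90% of the stretch of the path in which the bonds change, the electronic energy at B3LYP-D3(BJ)/def2-SVP in the gas phase is 7.5 kcal/mol above the minimum at the reactant end of the path, with Si9-H4 at 1.52 Å (bond order 0.81), S4-H4 at 1.97 Å (0.15). At 90% of that stretch the path is not yet at its end: the energy there lies 58.1 kcal/mol above the minimum at the product end of the path. The whole step comes out at a -50.6 kcal/mol reaction energy at B3LYP-D3(BJ)/def2-SVP in the gas phase, in electronic energy, between the minima at the two ends of the path.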